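The forecaster could see two drawn reactants, the drawn product and the bonds that change; it could see no length, no bond order and no energy. The reactants are `C[C-:1](C)[NH+:8]=[CH2:6]` and `C[CH:2]=[CH2:3]`, and the product is `C[CH:2]1[CH2:3][CH2:6][NH:8][C:1]1(C)C`. In the first reactant C1 carries the formal negative charge and two methyl groups, N8 carries the formal positive charge and one hydrogen, and C6 is a methylene end. In the second reactant C2 bears a methyl group and C3 is a methylene end. Between reactants and product C1-C2 forms and C6-C3 forms, so a ring of five atoms closes, made of C1, C2, C3, C6 and N8. In the product every bond of that ring is drawn single.

The forecaster reasoned that a dipole of this kind, without a stabilising group, would be high in energy and very reactive. It reasoned that the union with even a plain alkene should be strongly downhill, so that the transition state should be early. The barrier was nevertheless expected to be more than negligible. The forecaster argued that propene has no electron-withdrawing group that would bring its empty orbital down. It also thought that joining the two substituted carbons, C1 and C2, should cost some further energy.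

On the geometry the forecaster expected two clearly unequal forming bonds. It reasoned that C6-C3 would join two methylene ends and that the orbital coefficient of propene should be largest at the terminal carbon, so that this contact should be the shorter and more advanced one. The forecaster pictured C1-C2, between the two substituted carbons, as the longer contact. Both distances were expected to stand well above single-bond values, with a saddle point that should look like the reactants.

The geometry comes next. The calculation gives 2.43 Å for C1-C2 and 2.43 Å for C6-C3 at the transition state. For what stands behind the lengths a convention is needed: the bond orders are of Wiberg's kind, in the IAO basis and the charges are IAO charges, at B3LYP-D3(BJ)/def2-SVP on the data set's geometries. The calculation gives a C1-C2 bond order of 0.28 at the transition state and a C6-C3 bond order of 0.31. On how far each has come: C1-C2 has made 29% of its change in bond order, and C6-C3 has made 32% of its change in bond order. For the other three changing bonds the calculation gives a C2-C3 bond order of 1.62, a C1-N8 bond order of 1.29 and a C6-N8 bond order of 1.29. The calculation also gives a synchronicity of 0.95 at the transition state.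

The energies need their convention too: unless something else is named, an energy here is an electronic energy at B3LYP-D3/TZVP in the gas phase, and a barrier is counted from the separate reactants, each as the data set optimised it on its own. The RGD1 data set gives the energies, at B3LYP-D3/TZVP; ours, on the set's geometries, are the bond orders and charges, at B3LYP-D3(BJ)/def2-SVP; the set assigned the saddle point to this reaction with a trained classifier, and it reports no path followed from it at a DFT level. For the climb the calculation gives a barrier of 3.6 kcal/mol in electronic energy at B3LYP-D3/TZVP in the gas phase (above the separate reactants, each as the data set optimised it on its own). For the whole step it gives a reaction energy in electronic energy at B3LYP-D3/TZVP in the gas phase (between the molecules of the two sides, each as the data set optimised it on its own) that comes to -57.9 kcal/mol. For the way back it gives a reverse barrier in electronic energy at B3LYP-D3/TZVP in the gas phase (above the product as the data set optimised it on its own) that comes to 61.4 kcal/mol.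

The verdicts can now be placed item by item. On the look of the saddle point: the blind forecast that the transition state would be early holds: this is an early transition state. On the bond between the two substituted carbons: the blind forecast of 2.45 Å for C1-C2 at the transition state was 0.02 Å too long, which counts as a hit. On the bond between the two methylene ends: the forecast of 2.15 Å for C6-C3 was 0.28 Å too short. On the barrier: the blind forecast of 10.0 kcal/mol for the barrier in electronic energy at B3LYP-D3/TZVP in the gas phase (above the separate reactants, each as the data set optimised it on its own) was 6.4 kcal/mol too high.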